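Which groups sit on the atoms that must react? In `C/[N:1]=[N+:2](\C)[N-:4]C(=O)CC#N` a methyl group stands on N1 and another on N2, N2 carries the formal positive charge, and N4 carries the formal negative charge and an acyl group with a cyanomethyl end. In `N#CC[C:3]#[CH:9]` a cyanomethyl group stands on C3 and a hydrogen on C9. The step as drawn is `C/[N:1]=[N+:2](\C)[N-:4]C(=O)CC#N.N#CC[C:3]#[CH:9]>>C[N:1]1[N:2](C)[N:4](C(=O)CC#N)[C:3](CC#N)=[CH:9]1`. The step drawn here, read from left to right, is a 1,3-dipolar cycloaddition of an azimine to an alkyne. N1-C9 and N4-C3 form, and the product is a ring of five atoms.

What barrier should such a pair face? The forecaster reasoned that the acyl group on N4 would delocalize the negative charge into the carbonyl and make the dipole less nucleophilic. It expected that to raise the barrier somewhat. It judged the cyanomethyl group too mildly withdrawing to activate the triple bond. The forecaster assumed that the high energy of the dipole would hold the barrier to a middling value. The forecaster reasoned that turning a triple bond into a double bond and building two new sigma bonds should release much energy. It expected the two weak nitrogen-nitrogen single bonds of the product and the lost delocalization of the dipole to pay some of that back. It concluded that the reaction would be clearly exothermic and not extreme.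

What has to be settled before any barrier can be quoted? The level is ωB97M-V/def2-TZVP//B3LYP-D3(BJ)/def2-SVP in the gas phase and the energies are given in electronic energy, unless something else is named; a barrier is counted from the separated molecules. How high is the saddle point? The calculation gives a barrier in electronic energy above the separated molecules at ωB97M-V/def2-TZVP//B3LYP-D3(BJ)/def2-SVP in the gas phase that comes to 8.2 kcal/mol. The blind forecast of 17.0 kcal/mol for the barrier in electronic energy above the separated molecules at ωB97M-V/def2-TZVP//B3LYP-D3(BJ)/def2-SVP in the gas phase was 8.8 kcal/mol too high.

Is that the whole answer? Zero-point energy is the vibrational energy that a molecule keeps even in its lowest state. Including it brings a barrier in electronic energy with zero-point energy above the separated molecules at ωB97M-V/def2-TZVP//B3LYP-D3(BJ)/def2-SVP in the gas phase that comes to 9.3 kcal/mol. Enthalpy comes with a barrier in enthalpy above the separated molecules at ωB97M-V/def2-TZVP//B3LYP-D3(BJ)/def2-SVP in the gas phase that comes to 8.8 kcal/mol. For free energy, the saddle point carries a barrier in free energy (harmonic, 1 atm) above the separated molecules at ωB97M-V/def2-TZVP//B3LYP-D3(BJ)/def2-SVP in the gas phase that comes to 22.0 kcal/mol. Treating the low modes separately gives a barrier in free energy (low modes after Grimme, 1 atm) above the separated molecules at ωB97M-V/def2-TZVP//B3LYP-D3(BJ)/def2-SVP in the gas phase that comes to 23.0 kcal/mol. The standard state is the next thing to ask about: here stand a barrier in free energy (harmonic, 1 M) above the separated molecules at ωB97M-V/def2-TZVP//B3LYP-D3(BJ)/def2-SVP in the gas phase that comes to 20.1 kcal/mol and a barrier in free energy (low modes after Grimme, 1 M) above the separated molecules at ωB97M-V/def2-TZVP//B3LYP-D3(BJ)/def2-SVP in the gas phase that comes to 21.1 kcal/mol.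

Every figure so far starts from the separated molecules. Can the count start elsewhere? The calculation finds a barrier in electronic energy above the complex of the two partners at ωB97M-V/def2-TZVP//B3LYP-D3(BJ)/def2-SVP in the gas phase that comes to 18.3 kcal/mol. The free-energy counterpart is a barrier in free energy (low modes after Grimme, 1 atm) above the complex of the two partners at ωB97M-V/def2-TZVP//B3LYP-D3(BJ)/def2-SVP in the gas phase that comes to 19.9 kcal/mol. How far apart do the two zeros lie? Counted from the complex of the two partners the barrier in electronic energy at B3LYP-D3(BJ)/def2-SVP in the gas phase is 13.0 kcal/mol higher than counted from the separated molecules. One caution: in a basis of this size each partner borrows the other's basis functions once the two are close, which lowers the complex and the transition state by a few kcal/mol against the separated molecules (basis-set superposition).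

Where does the step lead? The path ends with a -48.7 kcal/mol reaction energy in electronic energy between the minima at the two ends of the path at ωB97M-V/def2-TZVP//B3LYP-D3(BJ)/def2-SVP in the gas phase. The same two minima also carry a -48.1 kcal/mol reaction energy in electronic energy between the minima at the two ends of the path at B3LYP-D3(BJ)/def2-SVP in the gas phase. The two sides show a -64.3 kcal/mol reaction energy in electronic energy between the separate, relaxed molecules of the two sides at ωB97M-V/def2-TZVP//B3LYP-D3(BJ)/def2-SVP in the gas phase. The blind forecast of -45.0 kcal/mol for the reaction energy in electronic energy between the separate, relaxed molecules of the two sides at ωB97M-V/def2-TZVP//B3LYP-D3(BJ)/def2-SVP in the gas phase was 19.3 kcal/mol too high.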